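`C/[CH:5]=[CH:6]/[CH2:3][O:7]/[CH:2]=[CH:8]/c1ccccc1F`

A: Look at the groups on the reacting atoms. C5 carries a methyl group and C8 carries a fluorophenyl ring. C3 is a methylene end, and O7 links it to C2.

B: Write out the whole step.

A: `C/[CH:5]=[CH:6]/[CH2:3][O:7]/[CH:2]=[CH:8]/c1ccccc1F>>C[C@H:5]([CH:6]=[CH2:3])[C@@H:8](c1ccccc1F)[CH:2]=[O:7]`

B: What class is that?

A: As drawn, from left to right, this step is a Claisen-type [3,3]-sigmatropic rearrangement of an allyl vinyl or allyl aryl ether, sulfide or amine.

B: And the bonds?

A: C8-C5 forms and O7-C3 breaks. C2-O7 and C3-C6 each rise to a double bond, while C8-C2 and C6-C5 each drop to a single bond. At the transition state the reacting atoms form a ring of six atoms, in a boat.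

B: What would one expect from the structures alone?

A: The forecaster reasoned that the new carbonyl would make the step clearly exothermic. It expected the lost conjugation of the vinyl ether with the fluorophenyl ring and the two adjacent stereocentres to temper that somewhat. The forecaster reasoned that the aryl group on C8 should ease the barrier. The forecaster argued that the boat would bring more repulsion between the methyl and aryl groups than a chair. The forecaster judged that this penalty would counteract the help from the aryl group.

B: How high is the climb, then?

A: First the convention: what follows is electronic energy at ωB97M-V/def2-TZVP on geometries from B3LYP-D3(BJ)/def2-SVP in the gas phase, with each barrier counted from the reactant at its lowest located minimum, wherever nothing else is named. The calculation places the saddle point at a barrier of 34.2 kcal/mol at ωB97M-V/def2-TZVP//B3LYP-D3(BJ)/def2-SVP in the gas phase, in electronic energy, above the reactant at its lowest located minimum. The blind forecast of 33.0 kcal/mol for the barrier in electronic energy above the reactant at its lowest located minimum at ωB97M-V/def2-TZVP//B3LYP-D3(BJ)/def2-SVP in the gas phase proved 1.2 kcal/mol too low, which counts as a hit.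

B: And with zero-point energy?

A: That term brings a barrier of 32.2 kcal/mol at ωB97M-V/def2-TZVP//B3LYP-D3(BJ)/def2-SVP in the gas phase, in electronic energy with zero-point energy, above the reactant at its lowest located minimum. At B3LYP-D3(BJ)/def2-SVP in the gas phase, electronic energy with zero-point energy in place of electronic energy lowers the barrier, counted from the reactant at its lowest located minimum, by 2.0 kcal/mol.

B: Enthalpy?

A: Here the step has a barrier of 32.0 kcal/mol at ωB97M-V/def2-TZVP//B3LYP-D3(BJ)/def2-SVP in the gas phase, in enthalpy, above the reactant at its lowest located minimum. At B3LYP-D3(BJ)/def2-SVP in the gas phase, enthalpy in place of electronic energy lowers the barrier, counted from the reactant at its lowest located minimum, by 2.2 kcal/mol.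

B: Now free energy.

A: The step comes to a barrier of 33.8 kcal/mol at ωB97M-V/def2-TZVP//B3LYP-D3(BJ)/def2-SVP in the gas phase, in free energy (harmonic, 1 atm), above the reactant at its lowest located minimum. At B3LYP-D3(BJ)/def2-SVP in the gas phase, free energy (harmonic, 1 atm) in place of electronic energy moves the barrier, counted from the reactant at its lowest located minimum, by 0.4 kcal/mol: the two values count as about the same.

B: What do the low modes do?

A: Their treatment yields a barrier of 33.2 kcal/mol at ωB97M-V/def2-TZVP//B3LYP-D3(BJ)/def2-SVP in the gas phase, in free energy (low modes after Grimme, 1 atm), above the reactant at its lowest located minimum. At B3LYP-D3(BJ)/def2-SVP in the gas phase, free energy (low modes after Grimme, 1 atm) in place of electronic energy moves the barrier, counted from the reactant at its lowest located minimum, by 1.0 kcal/mol: the two values count as about the same.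

B: What does the standard state mean here?

A: A standard state is the reference concentration of a dissolved species, or the reference pressure of a gas, to which a free energy is tied. The change of reference leaves a barrier of 33.8 kcal/mol at ωB97M-V/def2-TZVP//B3LYP-D3(BJ)/def2-SVP in the gas phase, in free energy (harmonic, 1 M), above the reactant at its lowest located minimum. The Grimme treatment leaves a barrier of 33.2 kcal/mol at ωB97M-V/def2-TZVP//B3LYP-D3(BJ)/def2-SVP in the gas phase, in free energy (low modes after Grimme, 1 M), above the reactant at its lowest located minimum.

B: Where does the step lead?

A: The path ends on a -13.4 kcal/mol reaction energy at ωB97M-V/def2-TZVP//B3LYP-D3(BJ)/def2-SVP in the gas phase, in electronic energy, between the minima at the two ends of the path. The step also carries a -10.3 kcal/mol reaction energy at B3LYP-D3(BJ)/def2-SVP in the gas phase, in electronic energy, between the minima at the two ends of the path. It closes with a -14.1 kcal/mol reaction energy at ωB97M-V/def2-TZVP//B3LYP-D3(BJ)/def2-SVP in the gas phase, in electronic energy, between the reactant and the product, each at its lowest located minimum. The blind forecast of -17.0 kcal/mol for the reaction energy in electronic energy between the reactant and the product, each at its lowest located minimum at ωB97M-V/def2-TZVP//B3LYP-D3(BJ)/def2-SVP in the gas phase proved 2.9 kcal/mol too low.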